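I start at the reactant end of the path, with the molecule as drawn: `COc1ccccc1[C@@H:2]1[CH2:9][C:4](=O)[O:6]1`. I read the ring off the labels. C2 is bonded to C9, C9 to C4, C4 to O6, and O6 back to C2. That makes a four-membered ring. C4 also carries a carbonyl oxygen outside the ring. C9 is a methylene group. C2 holds one hydrogen and a benzene ring, and that benzene ring has a methoxy group on the carbon next to the point of attachment.

Now the other end. The products are `[CH2:9]=[CH:2]c1ccccc1OC` and `O=[C:4]=[O:6]`. I check where each ring atom has gone. C2 and C9 stay bonded and end up as a double bond, with C2 still on the benzene ring. C4 and O6 leave with the carbonyl oxygen as carbon dioxide. So the ring comes apart into two molecules.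

That settles the list of changes. C9-C4 breaks. C2-O6 breaks. C9-C2 rises to a double bond. O6-C4 rises to a double bond. Two bonds break and two gain order. No bond forms between atoms that were apart. All four changes lie inside the four-membered ring, and the methoxy group stays out of the list.

Two things are open, and I write them down. Where along the path does the transition state lie? And do C2-O6 and C9-C4 change together, or does one go first, and if so, which? I leave both open and walk the path.

I need my conventions fixed. Barriers are counted from the minimum at the reactant end of the path; unless something else is named they are given in electronic energy, in the gas phase, at B3LYP-D3(BJ)/def2-SVP. Also, the bond orders are of Wiberg's kind, in the IAO basis and the charges are IAO charges.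

I go to a point on the climb and look at the two bonds that are going to break.

At 26% of the stretch of the path in which the bonds change the electronic energy at B3LYP-D3(BJ)/def2-SVP in the gas phase is 20.7 kcal/mol above the minimum at the reactant end of the path, with C9-C4 at 1.53 Å (bond order 0.91), C2-O6 at 1.93 Å (0.59).

Next I go to the top. Where is the saddle point? The transition state comes at 57% of the stretch of the path in which the bonds change. Judged by how far the bond changes have come, the transition state is central.

How high is it? The calculation puts the climb at a barrier in electronic energy above the minimum at the reactant end of the path at B3LYP-D3(BJ)/def2-SVP in the gas phase that comes to 31.1 kcal/mol. Beside it stands a barrier in electronic energy above the minimum at the reactant end of the path at ωB97M-V/def2-TZVP//B3LYP-D3(BJ)/def2-SVP in the gas phase that comes to 38.3 kcal/mol.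

I pass the top and look at the same two bonds again, on the way down to the products.

At 76% of the stretch of the path in which the bonds change the electronic energy at B3LYP-D3(BJ)/def2-SVP in the gas phase is 21.4 kcal/mol above the minimum at the reactant end of the path, with C9-C4 at 1.95 Å (bond order 0.30), C2-O6 at 2.40 Å (0.03).

That leaves my second question. I take each breaking bond in turn. C2-O6 is half changed at 37% of the stretch of the path in which the bonds change. C9-C4 is half changed at 65% of that stretch. Along the path the bonds change in one stage. Along the path C2-O6 changes before C9-C4.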